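We begin at the reactant end of the path, with two molecules on the board and every bond as drawn. On the left we write `C[S:1]Cc1cc(F)cc(F)c1`. Its sulfur, S1, carries two carbon neighbours: a methyl group and a methylene group, and that methylene group is joined to a benzene ring with two fluorine atoms, each meta to that methylene group. Beside it we write `COC(=O)[CH2:5][Cl:7]`. Here C5 is a methylene carbon with two heavy neighbours: the chlorine atom Cl7 and the carbonyl carbon of a methyl ester group. We draw the whole step as `C[S:1]Cc1cc(F)cc(F)c1.COC(=O)[CH2:5][Cl:7]>>COC(=O)[CH2:5][S@@+:1](C)Cc1cc(F)cc(F)c1.[Cl-:7]`.

The step drawn here, read from left to right, is a bimolecular alkylation of a sulfide by an alkyl halide to a sulfonium salt.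

Comparing the two sides of the arrow, we count one bond that forms and one that breaks. S1-C5 forms, a new bond from sulfur to the methylene carbon. C5-Cl7 breaks, and Cl7 appears on the right as a chloride ion. On the right S1 has three carbon neighbours, and the ring and the ester group appear unchanged. The left side holds no formal charge at all. The right side holds a plus on S1 and a minus on Cl7, so the two sides balance. S1, C5 and Cl7 are the three atoms we keep our eyes on.

We need a common yardstick for the energies: barriers are counted from the complex of the two partners; unless something else is named they are given in electronic energy, in a conductor-like polarizable continuum model of acetonitrile, at B3LYP-D3(BJ)/ma-def2-SVP (with p functions on hydrogen); the geometries were optimised in that medium too. For the bonds, by bond order is meant the Wiberg bond order in the IAO basis, by charge the IAO charge.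

In the calculation, with our eyes on C5 and its two neighbours S1 and Cl7, at 5% of the stretch of the path in which the bonds change the electronic energy at B3LYP-D3(BJ)/ma-def2-SVP (with p functions on hydrogen) in a conductor-like polarizable continuum model of acetonitrile is 4.8 kcal/mol above the complex of the two partners, with S1-C5 at 2.84 Å (bond order 0.06), C5-Cl7 at 1.91 Å (0.87).

Where does the transition state lie? The transition state lies at 48% of the stretch of the path in which the bonds change.

What do S1-C5 and C5-Cl7 look like at that point? At 48% of the stretch of the path in which the bonds change the electronic energy at B3LYP-D3(BJ)/ma-def2-SVP (with p functions on hydrogen) in a conductor-like polarizable continuum model of acetonitrile is 14.6 kcal/mol above the complex of the two partners, with S1-C5 at 2.43 Å (bond order 0.41), C5-Cl7 at 2.36 Å (0.42).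

What share of their change in bond order have the two bonds made there? The two forming and breaking bonds have made 49% of their change in bond order at the transition state, on average: by that measure (under 40% early, over 60% late) it is central; where it lies on the way, in per cent of the stretch, is another measure.

And how high does the transition state stand? The climb comes out as a 14.6 kcal/mol barrier in electronic energy above the complex of the two partners at B3LYP-D3(BJ)/ma-def2-SVP (with p functions on hydrogen) in a conductor-like polarizable continuum model of acetonitrile. Beside that barrier the calculation places a 23.3 kcal/mol barrier in electronic energy above the complex of the two partners at ωB97M-V/def2-TZVP//B3LYP-D3(BJ)/ma-def2-SVP (with p functions on hydrogen) in a conductor-like polarizable continuum model of acetonitrile.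

Then we return to S1, C5 and Cl7 on the computed path, and at 97% of the stretch of the path in which the bonds change the electronic energy at B3LYP-D3(BJ)/ma-def2-SVP (with p functions on hydrogen) in a conductor-like polarizable continuum model of acetonitrile is 1.8 kcal/mol above the complex of the two partners, with S1-C5 at 1.94 Å (bond order 0.87), C5-Cl7 at 2.84 Å (0.05).

At 97% of that stretch the path is not yet at its end: the energy there lies 5.2 kcal/mol above the minimum at the product end of the path. The calculation gives a reaction energy of -3.4 kcal/mol in electronic energy between the minima at the two ends of the path at B3LYP-D3(BJ)/ma-def2-SVP (with p functions on hydrogen) in a conductor-like polarizable continuum model of acetonitrile.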